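What barrier does this step have in two kinds of calculation, and what do I allow for on a next step of its kind?

Let us begin with the groups at the reacting atoms in `[CH:5]#[N+:8][CH2-:4].C[C:7]#[C:3]c1ccc(C#N)cc1>>C[C:7]1=[C:3](c2ccc(C#N)cc2)[CH:5]=[N:8][CH2:4]1`. The step drawn here, read from left to right, is a 1,3-dipolar cycloaddition of a nitrile ylide to an alkyne. In the nitrile ylide, C5 carries one hydrogen and a triple bond to N8, the atom with the formal positive charge. N8 is also bonded to C4, a methylene end with the formal negative charge. The alkyne has a different group at each end: C7 carries a methyl group, and C3 carries a phenyl ring with a cyano group in the para position. That cyano group is bonded to the ring, and the ring is bonded to C3. Two bonds form: C5-C3 joins the hydrogen-bearing carbon of the ylide to the aryl-bearing carbon of the alkyne, and C4-C7 joins the methylene end to the methyl-bearing carbon. C3-C7, triple in the alkyne, is drawn double in the product. The product has a new five-membered ring of C3, C7, C4, N8 and C5, in which N8 is doubly bonded to C5 and singly bonded to C4, with no formal charge on any of these atoms.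

The geometries come from B3LYP-D3(BJ)/def2-SVP; the barriers, electronic energies in the gas phase, count from the complex of the two partners. At B3LYP/def2-SVP this step's barrier is 13.9 kcal/mol, at B3LYP-D3(BJ)/def2-SVP 13.7 kcal/mol: a move by -0.2 kcal/mol. Among the 61 steps of its class computed alike the median move is -1.7 kcal/mol; between -2.8 kcal/mol and +0.2 kcal/mol lie eight of ten: this step lies inside that span. In size the class's median move, -1.7 kcal/mol, stays under the allowance, so the allowance matters more; what carries over to a next step computed alike is the barrier at B3LYP/def2-SVP plus the class's median, with an allowance of 1.9 kcal/mol, as an estimate of the barrier at B3LYP-D3(BJ)/def2-SVP: it held in eight of ten or more of these steps. This step's own barriers, 13.9 kcal/mol at B3LYP/def2-SVP and 13.7 kcal/mol at B3LYP-D3(BJ)/def2-SVP, differ by 0.2 kcal/mol; with the median added the sum reads 12.2 kcal/mol and misses by 1.5 kcal/mol: within the allowance; here the barrier at B3LYP/def2-SVP taken as it is lies nearer than the sum. The 61 steps counted include this step.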